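Both members are four-membered rings, `CO[C:8]1=[C:3](OC)[C@@H:4](Oc2ccccc2)[C:5]1=O` and `CO[C:8]1=[C:3](OC)[C@@H:4](F)[C:5]1=O`. Each ring holds a methoxy group on C8 and another on C3, the two ends of its double bond, and a carbonyl group at C5. The one change sits on C4: the phenoxy member carries a phenoxy group there, the fluoro member a fluorine. Both rings open to a ketene, `CO[C:8](=[C:5]=O)/[C:3](=[CH:4]/Oc1ccccc1)OC` and `CO[C:8](=[C:5]=O)/[C:3](=[CH:4]/F)OC`. C5-C4 breaks, C5-C8 rises to a double bond, C3-C4 rises to a double bond and C8-C3 drops to a single bond. C4 bears the changed group and is one end of the breaking bond.

Which member should open with the lower barrier? The forecaster reasoned that a lone pair on C4 would assist the opening by mixing with the breaking bond. The forecaster argued that fluorine would already weaken C5-C4 in the reactant and would keep its lone pairs on the reacting carbon. The forecaster expected the phenoxy oxygen to give up a share of its lone-pair density to the phenyl ring. The forecaster thought that reorganising the aryl ring would also cost the phenoxy member energy. The forecaster concluded that the fluoro member would have the lower barrier, and it put a figure on the gap.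

Energies are given in electronic energy at ωB97M-V/def2-TZVP//B3LYP-D3(BJ)/def2-SVP in the gas phase, unless something else is named, and a barrier is counted from the minimum at the reactant end of the path. The blind forecast that the fluoro member would have the lower barrier does not hold: the barrier in electronic energy above the minimum at the reactant end of the path at ωB97M-V/def2-TZVP//B3LYP-D3(BJ)/def2-SVP in the gas phase for the phenoxy member, 29.3 kcal/mol, is lower than that for the fluoro member, 31.8 kcal/mol. On the size of the gap, the blind forecast of 2.0 kcal/mol for the gap by which the fluoro member would lie below the other, both barriers taken in electronic energy above the minimum at the reactant end of the path at ωB97M-V/def2-TZVP//B3LYP-D3(BJ)/def2-SVP in the gas phase, came out 4.5 kcal/mol too large. In the calculation, the barrier in electronic energy above the minimum at the reactant end of the path at ωB97M-V/def2-TZVP//B3LYP-D3(BJ)/def2-SVP in the gas phase of the fluoro member lies 2.5 kcal/mol above that of the phenoxy member.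

What do the two transition states look like? The bond to ask about is the one at the changed group. C5-C4 at the transition state of the phenoxy member, 2.26 Å, and that bond at the transition state of the fluoro member, 2.25 Å, are about the same.

Where do the two saddle points stand on the path? By bond order is meant the Wiberg bond order in the IAO basis, at B3LYP-D3(BJ)/def2-SVP. For the position along the path, the transition state is late in both members.

Where does the step end? The reaction energy in electronic energy between the minima at the two ends of the path at ωB97M-V/def2-TZVP//B3LYP-D3(BJ)/def2-SVP in the gas phase for the phenoxy member, 21.1 kcal/mol, is lower than that for the fluoro member, 22.6 kcal/mol.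

How far does the effect hang on the level? The phenoxy member shows a 24.2 kcal/mol barrier in electronic energy above the minimum at the reactant end of the path at B3LYP-D3(BJ)/def2-SVP in the gas phase for the phenoxy member. The fluoro member shows a 27.2 kcal/mol barrier in electronic energy above the minimum at the reactant end of the path at B3LYP-D3(BJ)/def2-SVP in the gas phase for the fluoro member.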